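`O=c1o[cH:3][c:8](C(F)(F)F)[cH:2][cH:1]1.[CH:9]#[CH:6]`

How does a 2-furyl group in place of the hydrogen on C6 of the alkyne change the cycloaddition of `O=c1ccc(C(F)(F)F)co1`?

The reaction as drawn for the hydrogen member is `O=c1o[cH:3][c:8](C(F)(F)F)[cH:2][cH:1]1.[CH:9]#[CH:6]>>O=C1O[C@@H:3]2[C:8](C(F)(F)F)=[CH:2][C@H:1]1[CH:9]=[CH:6]2`. In the ring, C1 stands next to the lactone carbonyl carbon, C3 is bonded to the ring oxygen, and C8, next to C3 and C2, carries the trifluoromethyl group. The two new bonds are C1-C9 and C3-C6. The 2-furyl member uses `[CH:9]#[C:6]c1ccco1`, in which the furyl ring sits directly on C6, an atom of a forming bond, while C9 keeps its hydrogen.

The forecaster reasoned that the lactone carbonyl and the trifluoromethyl group would pull electrons from the ring, and it concluded that the alkyne should act as the donor. It reasoned that the hydrogen member would have no substituent to support charge developing at the transition state. The forecaster expected the 2-furyl group to feed electrons into the triple bond, to make C9 nucleophilic toward C1 and to carry charge building up at C6. The forecaster concluded that the 2-furyl member would have the lower barrier, and it guessed the size of the gap.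

The level is ωB97M-V/def2-TZVP//B3LYP-D3(BJ)/def2-SVP in the gas phase and the energies are given in electronic energy, unless something else is named; a barrier is counted from the separated molecules. The blind forecast that the 2-furyl member would have the lower barrier holds: the barrier in electronic energy above the separated molecules at ωB97M-V/def2-TZVP//B3LYP-D3(BJ)/def2-SVP in the gas phase for the hydrogen member, 22.6 kcal/mol, is higher than that for the 2-furyl member, 20.9 kcal/mol. For the size of the difference, the blind forecast of 4.0 kcal/mol for the gap by which the 2-furyl member would lie below the other, both barriers taken in electronic energy above the separated molecules at ωB97M-V/def2-TZVP//B3LYP-D3(BJ)/def2-SVP in the gas phase, came out 2.3 kcal/mol too large. With the furyl ring on C6, the barrier in electronic energy above the separated molecules at ωB97M-V/def2-TZVP//B3LYP-D3(BJ)/def2-SVP in the gas phase of the 2-furyl member lies 1.7 kcal/mol below that of the hydrogen member.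

The next question concerns the transition states of the two members. The charges are IAO charges and the bond orders are of Wiberg's kind, in the IAO basis, at B3LYP-D3(BJ)/def2-SVP. Along the path, the transition state is early in both members. Turning to the atom that carries the change, the charge on C6 at the transition state of the hydrogen member, -0.19 e, is more negative than that at the transition state of the 2-furyl member, -0.06 e. At the other alkyne carbon, the hydrogen member shows a charge of -0.17 e on C9 at the transition state of the hydrogen member, and the 2-furyl member shows a charge of -0.19 e on C9 at the transition state of the 2-furyl member. For the forming bonds and the ring carbons they reach, the two members are about the same in the share of its change in bond order that C1-C9 has made, the share of its change in bond order that C3-C6 has made, the charge on C1 and the charge on C3, all at the transition state. At the transition state of the 2-furyl member, C1-C9 and C3-C6 are about equally far along.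

The step ends at `O=C1O[C@H]2C=C[C@@H]1C=C2C(F)(F)F` for the hydrogen member and at `O=C1O[C@@H]2C(c3ccco3)=C[C@H]1C=C2C(F)(F)F` for the 2-furyl member, and the reaction energy in electronic energy between the separate, relaxed molecules of the two sides at ωB97M-V/def2-TZVP//B3LYP-D3(BJ)/def2-SVP in the gas phase for the hydrogen member, -41.0 kcal/mol, is higher than that for the 2-furyl member, -42.4 kcal/mol. Finally, the barrier in electronic energy above the separated molecules at B3LYP-D3(BJ)/def2-SVP in the gas phase for the 2-furyl member, 15.9 kcal/mol, is lower than that for the hydrogen member, 18.4 kcal/mol.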